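The question is which bonds change in the step `CC(=O)[CH:2]=[N+:5]=[N-:3].C[C:8](C)=[N:7]CC#N>>CC(=O)[C@@H:2]1[N:5]=[N:3][N:7](CC#N)[C:8]1(C)C` and what barrier it has. An acetyl group and one hydrogen sit on C2, the diazo carbon of `CC(=O)[CH:2]=[N+:5]=[N-:3]`, and the carbonyl carbon of that acetyl group is the direct neighbour of C2. C2 is doubly bonded to N5, which carries a formal positive charge, and N5 is doubly bonded to the terminal N3, which carries a formal negative charge. In `C[C:8](C)=[N:7]CC#N`, two methyl groups sit on C8, and C8 is doubly bonded to N7. N7 bears a cyanomethyl group, whose methylene carbon stands between N7 and the cyano group. The step drawn here, read from left to right, is a 1,3-dipolar cycloaddition of a diazo compound to an imine.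

The two ends of the diazo unit, C2 and N3, pair with the two ends of the imine double bond, C8 and N7. C2 joins C8 in the new bond C2-C8, and N3 joins N7 in the new bond N3-N7. C2-N5 drops to a single bond, and C8-N7 drops to a single bond. N5-N3 is drawn as a double bond on both sides of the arrow. What is new in `CC(=O)[C@@H:2]1[N:5]=[N:3][N:7](CC#N)[C:8]1(C)C` is a five-membered ring of C2, N5, N3, N7 and C8, drawn free of formal charges, in which C2 is a stereocentre bearing its hydrogen and the acetyl group.

Both barriers are electronic energies in the gas phase, counted from the separated molecules, on geometries from B3LYP-D3(BJ)/def2-SVP. This step's barrier reads 25.5 kcal/mol at M06-2X/def2-TZVP and 23.0 kcal/mol at ωB97M-V/def2-TZVP, a move by -2.5 kcal/mol. That move has a median of -1.7 kcal/mol in its class (46 steps computed alike) and runs from -2.4 kcal/mol to -0.9 kcal/mol in eight of ten: this step lies under the lower end of that span. In eight of ten or more of these steps the class's median, added to the barrier at M06-2X/def2-TZVP, gave the barrier at ωB97M-V/def2-TZVP to within 0.8 kcal/mol: on a next step of the class computed alike allow for that much. For this step too the sum came within the allowance: 23.8 kcal/mol, 0.8 kcal/mol from its barrier at ωB97M-V/def2-TZVP; the allowance is the longer of the span's two sides, so a step beyond the span's nearer end can still lie within the allowance; taken as it is, the barrier at M06-2X/def2-TZVP misses that at ωB97M-V/def2-TZVP by 2.5 kcal/mol; this step is one of the 46 steps counted.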